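In `CC(C)(C(F)(F)F)[C:3]#[CH:7].C[S:5][OH:6]>>CC(C)(C(F)(F)F)/[CH:3]=[CH:7]/[S@:5](C)=[O:6]`, C3-H6 and C7-S5 have to form and O6-H6 has to break. The step drawn here, read from left to right, is a syn addition of a sulfenic acid to an alkyne over five centres, giving the vinyl sulfoxide. Read from the drawing, H6 starts on O6 of `C[S:5][OH:6]` and ends on C3 of `C[S@:5](=[O:6])/[CH:7]=[CH:3]/C(C)(C)C(F)(F)F`, while S5, which carries a methyl group and stays bonded to O6, takes C7 as a new neighbour. C7 is the terminal carbon of `[CH:7]#[C:3]C(C)(C)C(F)(F)F` and keeps its own hydrogen; C3 is bonded to a carbon bearing two methyl groups and the trifluoromethyl group. The triple bond between C3 and C7 is drawn as a double bond in the product, and the bond between S5 and O6 goes from single to double.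

How high is the saddle point that connects these structures? How far does that height move when the kind of energy changes, and how far when the level changes on fixed geometries? And where does the step end? Any answer needs a convention: what follows is electronic energy at ωB97M-V/def2-TZVP on geometries from B3LYP-D3(BJ)/def2-SVP in the gas phase, with each barrier counted from the separated molecules, wherever nothing else is named. The calculation finds a barrier that comes to 12.8 kcal/mol in electronic energy above the separated molecules at ωB97M-V/def2-TZVP//B3LYP-D3(BJ)/def2-SVP in the gas phase.

The first series keeps the saddle point and the separated molecules and changes the kind of energy. With zero-point energy included, the step shows a barrier that comes to 11.6 kcal/mol in electronic energy with zero-point energy above the separated molecules at ωB97M-V/def2-TZVP//B3LYP-D3(BJ)/def2-SVP in the gas phase. Enthalpy comes next, with a barrier that comes to 11.0 kcal/mol in enthalpy above the separated molecules at ωB97M-V/def2-TZVP//B3LYP-D3(BJ)/def2-SVP in the gas phase. Harmonic free energy brings a barrier that comes to 23.5 kcal/mol in free energy (harmonic, 1 atm) above the separated molecules at ωB97M-V/def2-TZVP//B3LYP-D3(BJ)/def2-SVP in the gas phase.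

The treatment of low modes after Grimme gives each vibration an entropy between that of a harmonic oscillator and that of a free rotor, the closer to the rotor the softer the vibration, while zero-point energy and enthalpy stay harmonic. Treated in this way, the step has a barrier that comes to 24.5 kcal/mol in free energy (low modes after Grimme, 1 atm) above the separated molecules at ωB97M-V/def2-TZVP//B3LYP-D3(BJ)/def2-SVP in the gas phase.

The standard state is the remaining setting. Its change yields a barrier that comes to 21.6 kcal/mol in free energy (harmonic, 1 M) above the separated molecules at ωB97M-V/def2-TZVP//B3LYP-D3(BJ)/def2-SVP in the gas phase. The same change with the Grimme treatment yields a barrier that comes to 22.6 kcal/mol in free energy (low modes after Grimme, 1 M) above the separated molecules at ωB97M-V/def2-TZVP//B3LYP-D3(BJ)/def2-SVP in the gas phase.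

The second series returns to electronic energy and keeps the geometries. What does each level make of them? Level after level on the same structures (the saddle point and the minima on both sides, from B3LYP-D3(BJ)/def2-SVP), the barrier in electronic energy above the separated molecules in the gas phase reads 7.3 kcal/mol at B3LYP-D3(BJ)/def2-SVP, 13.8 kcal/mol at B3LYP/6-31G(d), 13.4 kcal/mol at M06-2X/def2-TZVP and 12.8 kcal/mol at ωB97M-V/def2-TZVP. Two of those entries can also be stated against the geometry's own level. Set against B3LYP-D3(BJ)/def2-SVP, B3LYP/6-31G(d)//B3LYP-D3(BJ)/def2-SVP raises the barrier, counted from the separated molecules, by 6.5 kcal/mol; both barriers are in electronic energy in the gas phase. Likewise, set against B3LYP-D3(BJ)/def2-SVP, M06-2X/def2-TZVP//B3LYP-D3(BJ)/def2-SVP raises the barrier, counted from the separated molecules, by 6.1 kcal/mol; both barriers are in electronic energy in the gas phase.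

There remains the far end of the path, the vinyl sulfoxide. The step carries a reaction energy that comes to -25.5 kcal/mol in electronic energy between the minima at the two ends of the path at ωB97M-V/def2-TZVP//B3LYP-D3(BJ)/def2-SVP in the gas phase. The geometry's own level gives a reaction energy that comes to -17.4 kcal/mol in electronic energy between the minima at the two ends of the path at B3LYP-D3(BJ)/def2-SVP in the gas phase.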